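`O=C(C(F)(F)F)[C:1]1=[CH:6][C@H:7](c2ccccc2)[S:5](=O)(=O)[CH2:2]1>>O=C(C(F)(F)F)[C:1](/[CH:6]=[CH:7]\c1ccccc1)=[CH2:2].O=[S:5]=O`

`O=[N+]([O-])[C:1]1=[CH:6][C@H:7](c2ccccc2)[S:5](=O)(=O)[CH2:2]1>>O=[N+]([O-])[C:1](/[CH:6]=[CH:7]\c1ccccc1)=[CH2:2].O=[S:5]=O`

Taken from left to right as drawn, the one reaction is a cheletropic loss of sulfur dioxide from a 3-sulfolene to a diene and so is the other.

The trifluoroacetyl member and the nitro member share the same ring and the same bond changes. Each left-hand side is one molecule: a five-membered ring of C1, C6, C7, S5 and C2, with two oxygens on S5 as a sulfone, a phenyl group on C7 and a double bond between C1 and C6. Each right-hand side is two molecules. One is sulfur dioxide, which is S5 with its two oxygens. The other is an open-chain diene running C2, C1, C6, C7, with C2 as a methylene end and the phenyl group on the C7 end.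

For both members, C7-S5 breaks and C2-S5 breaks, which opens the ring. C7-C6 rises to a double bond, C1-C2 rises to a double bond, and C6-C1 drops to a single bond.

The one group that is changed sits on C1. The trifluoroacetyl member carries a trifluoroacetyl group there, joined through its carbonyl carbon, and the nitro member carries a nitro group, joined through its nitrogen. On both sides of each reaction the group stands on C1, an atom whose bonds change. On the left-hand side, C2 lies between C1 and S5. On the right-hand side, C1 is an inner carbon of the diene, bonded to C2 and C6.

The four reaction energies are electronic energies, computed at B3LYP-D3(BJ)/def2-SVP; for both members the reaction energy is taken between the separate, relaxed molecules of the two sides, right-hand side less left-hand side; in the solvent model no structure is relaxed again: reactants and products stand as optimised in the gas phase; lower means more negative or less positive, and a lower member is named only where the two differ by more than 1.0 kcal/mol.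

For the reaction energy in the gas phase the calculation returns 11.5 kcal/mol for the trifluoroacetyl member and 8.1 kcal/mol for the nitro member: a difference of 3.4 kcal/mol, and the nitro member lies lower.

The trifluoroacetyl member's reaction energy in a conductor-like polarizable continuum model of acetonitrile amounts to 14.7 kcal/mol, the nitro member's to 10.9 kcal/mol, so that the nitro member lies 3.8 kcal/mol lower.

On paper, the nitro member's reaction forwards and the trifluoroacetyl member's backwards add up to an exchange, whose energy is the nitro member's reaction energy less the trifluoroacetyl member's.

On going from the gas phase to the conductor-like model of acetonitrile the reaction energy of the trifluoroacetyl member shifts by +3.2 kcal/mol, the one of the nitro member by +2.8 kcal/mol; with its sign, the difference is -3.4 kcal/mol before and -3.8 kcal/mol after the change, 0.4 kcal/mol apart.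

Within the class (365 counted pairs from 285 reactions), a pair's difference changes by a median of 0.5 kcal/mol, against 3.2 kcal/mol for a reaction energy alone, both as sizes; in eight pairs out of ten the change is 0.9 kcal/mol or less; 269 pairs can be ranked in the gas phase, and in the conductor-like model of acetonitrile the ranking is unchanged in 258, reversed in none and lost, as too close, in 11; that count includes this pair.

For a pair of the class that was not counted, no correction is applied: the difference in the gas phase is taken over in the conductor-like model of acetonitrile, and eight times out of ten that misses by 0.9 kcal/mol or less; of the 269 ranked pairs the ranking survives in 258; one reaction energy alone shifts by 3.2 kcal/mol in the median, at least double the 0.5 kcal/mol of a difference; the counts compare one setting with the other and give no verdict on the continuum model.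

This pair: a change of 0.4 kcal/mol in the difference, within the 0.9 kcal/mol that covers eight pairs in ten; the nitro member stays the lower member, in the gas phase and in the conductor-like model of acetonitrile.

How often such an estimate holds was counted on some computed cases of the class; for further cases it may hold less often.

With the geometries unchanged, a better level, ωB97M-V/def2-TZVP, gives gas-phase reaction energies of +19.0 kcal/mol for the trifluoroacetyl member and +16.0 kcal/mol for the nitro member.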